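`CN(C)C(=O)[C@@H:8]([CH3:5])[S@@:9](C)=[O:4]`

Notes to self, one step to keep straight. Around the reacting atoms, a dimethylamide carbonyl group stands on C8, a methyl group stands on S9, and C8 and S9 are bonded to each other.

The whole step with its labels: `CN(C)C(=O)[C@@H:8]([CH3:5])[S@@:9](C)=[O:4]>>CN(C)C(=O)[CH:8]=[CH2:5].C[S:9][OH:4]`.

The step drawn here, read from left to right, is a sulfoxide syn elimination.

The left side is a single molecule, `[CH3:5][C@H:8](C(=O)N(C)C)[S@@:9](C)=[O:4]`, the dimethylamide of propanoic acid with a methylsulfinyl group on C8. The right side has two molecules: `C=CC(=O)N(C)C`, the dimethylamide of acrylic acid, and `CSO`, methanesulfenic acid.

H5-O4 is the one new bond on the product side. Two bonds are gone: H5-C5 and C8-S9. C5-C8, drawn single on the left, rises to a double bond on the right. The sulfur-oxygen bond is drawn double on the left and single on the right, where O4 carries the former H5.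

C5 is a methyl carbon on the left, with H5 as one of its three hydrogens, and a terminal methylene carbon on the right. The carbon giving up a hydrogen and the carbon giving up sulfur are neighbours, and the oxygen taking the hydrogen is the one on S9. C8 and S9 are both drawn as stereocentres on the left, and neither carries a stereo mark on the right.

Each reaction energy is the difference between the separate, relaxed molecules of the two sides: what the product side has, less what the reactant side has; the level is B3LYP-D3(BJ)/def2-SVP in the gas phase, for geometries and harmonic frequencies too; throughout this class one molecule becomes two.

This step has an electronic reaction energy of 17.1 kcal/mol; with zero-point energy it stands at 14.1 kcal/mol: a correction of -3.0 kcal/mol.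

Zero-point energy is what vibrations hold even at absolute zero; where one molecule splits, some of its vibrations turn into translation and rotation of the two parts, which takes from the product side's zero-point energy.

Leaving the class aside and counting all 8,144 computed steps in which one molecule becomes two, none larger than 24 non-hydrogen atoms, -3.8 kcal/mol is the median correction, and from -5.0 kcal/mol to -2.4 kcal/mol lie four in five; for any such step of a class not counted here: take 3.8 kcal/mol off its electronic reaction energy; margin 1.4 kcal/mol.

For the 93 steps counted in this class alone the correction has a median of -2.9 kcal/mol and spans -3.2 kcal/mol to -2.5 kcal/mol in four cases of five; this step's own correction lies inside that range.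

On a further step of the class the estimate of the reaction energy with zero-point energy is its electronic reaction energy less 2.9 kcal/mol, give or take 0.4 kcal/mol, as far as that range reaches from the median; the two margins come from how far the corrections scatter; the error of the level itself is in neither.

For this step the count of molecules alone leads to 13.3 kcal/mol, the calculation to 14.1 kcal/mol: a gap of 0.8 kcal/mol, inside the count's margin of 1.4 kcal/mol.

With the class known, 17.1 kcal/mol less 2.9 kcal/mol comes to 14.2 kcal/mol, which leaves 0.1 kcal/mol to the computed 14.1 kcal/mol, inside the class's margin of 0.4 kcal/mol; the nearer estimate is the class's.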